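On the board we have `COC(=O)[C:10]1=[C:3](OC(C)=O)[N:8](C)[C:2](=[O:6])[C:4]1=[O:9]>>COC(=O)[C:10](/[C:3](OC(C)=O)=[N:8]/C)=[C:4]=[O:9].[C-:2]#[O+:6]`.

The forecaster thought of C2 at once as a carbon caught between an amide nitrogen and a second carbonyl. Before we follow that thought, let us read the drawing slowly. The ring has five atoms: C10, C3, N8, C2 and C4. C2 carries O6 and C4 carries O9. The methyl group stands on N8, the acetoxy group on C3 and the ester group on C10. On the right of the arrow, C2 and O6 have left as carbon monoxide, and the other ring atoms remain in an open chain. N8-C2 and C2-C4 both break. C2-O6 rises to a triple bond, N8-C3 rises to a double bond, C10-C3 drops to a single bond and C4-C10 rises to a double bond, so the chain ends in a ketene at O9 and holds an imine at N8.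

As drawn, from left to right, this step is a loss of carbon monoxide from a pyrrole-2,3-dione to an imidoylketene.

Now we return to the forecaster and its picture of the two bonds to C2. The forecaster reasoned that C2-C4 would be an electron-poor bond between two carbonyl carbons, and therefore inherently weak. The forecaster judged that N8-C2 would be stiffer because amide-type delocalisation from the nitrogen lone pair should support it. The forecaster expected that lone pair to keep stabilising the departing carbon for a good part of the event. The forecaster pictured a saddle point with C2-C4 clearly stretched and N8-C2 only slightly lengthened. The forecaster assumed that the ester group on C10 and the acetoxy group on C3 would affect the barrier only slightly, since neither would be directly involved in the breaking bonds. The saddle point as a whole was expected to sit central, roughly midway through the overall reorganisation.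

With that on the board, we can turn to the calculation, and we begin by fixing the convention for everything that comes. The level is ωB97M-V/def2-TZVP//B3LYP-D3(BJ)/def2-SVP in the gas phase and the energies are given in electronic energy, unless something else is named; a barrier is counted from the minimum at the reactant end of the path. The first thing we want is the height of the climb, and on the geometries optimised at B3LYP-D3(BJ)/def2-SVP, the saddle point's and those of the minima on both sides, the barrier in electronic energy above the minimum at the reactant end of the path in the gas phase comes to 42.4 kcal/mol at B3LYP-D3(BJ)/def2-SVP, 40.2 kcal/mol at B3LYP/6-31G(d), 37.8 kcal/mol at B3LYP-D3(BJ)/def2-TZVP, 43.6 kcal/mol at ωB97X-D/6-311+G(d,p) and 39.7 kcal/mol at ωB97M-V/def2-TZVP. The blind forecast of 35.0 kcal/mol for the barrier in electronic energy above the minimum at the reactant end of the path at ωB97M-V/def2-TZVP//B3LYP-D3(BJ)/def2-SVP in the gas phase came out 4.7 kcal/mol too low.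

We look next at the other end of the path, where the energy balance of the step comes to a 22.0 kcal/mol reaction energy in electronic energy between the minima at the two ends of the path at ωB97M-V/def2-TZVP//B3LYP-D3(BJ)/def2-SVP in the gas phase. What does a surrounding continuum do to the climb? Going from the gas phase to the SMD (solvation model based on density) continuum model of toluene at B3LYP-D3(BJ)/def2-SVP, in electronic energy, raises the barrier, counted from the reactant at its lowest located minimum, by 4.6 kcal/mol. For the second medium, going from the gas phase to the SMD (solvation model based on density) continuum model of acetonitrile at B3LYP-D3(BJ)/def2-SVP, in electronic energy, raises the barrier, counted from the reactant at its lowest located minimum, by 7.3 kcal/mol.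

Let us now take the two breaking bonds one at a time. For the bond to nitrogen we write down N8-C2 at 1.41 Å at the reactant end of the path and then N8-C2 at 2.12 Å at the transition state. The forecast of 1.60 Å for N8-C2 came out 0.52 Å too short. On the other side of C2 we write down C2-C4 at 1.57 Å at the reactant end of the path and then C2-C4 at 2.23 Å at the transition state. The forecast of 2.10 Å for C2-C4 came out 0.13 Å too short, which counts as a hit.

Distances alone leave the look of the saddle point open, so we add bond orders and charges to the board. Bond orders are Wiberg bond orders in the IAO basis and charges are IAO charges, at B3LYP-D3(BJ)/def2-SVP. We start with the pair at C2: the bond order of N8-C2 at the transition state, 0.28, and that of C2-C4, 0.26, are about the same. Along the chain we can note a bond order of 1.70 for N8-C3 at the transition state, a bond order of 1.41 for C4-C10 and a bond order of 1.08 for C10-C3. The two carbonyl groups show a bond order of 2.35 for C2-O6 and a bond order of 2.04 for C4-O9. For the charges, we set each atom beside itself, and the departing carbon reads C2 with a charge of 0.38 e at the reactant end of the path and then C2 with a charge of 0.20 e at the transition state. Its ring neighbour on the carbon side reads C4 with a charge of 0.31 e at the reactant end of the path and then C4 with a charge of 0.46 e at the transition state.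

How far along the path does all this stand? N8-C2 has covered 74% of the way to its product bond order, and C2-C4 has covered 70% of the way to its product bond order. On average the two breaking bonds stand at 72% of their change in bond order. Along the path the bonds change in one stage. The blind forecast that the transition state would be central does not hold: the saddle point is late.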